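Let us put the step on the board: `[OH+]=C([CH:5]=[CH2:6])/[C:7](C(F)(F)F)=[CH:8]/[c:9]1ccccc1>>OC1=[C:7](C(F)(F)F)[C@@H:8]([c:9]2ccccc2)[CH2:6][CH+:5]1`. On the left, C8 carries the phenyl group, attached through C9, along with one hydrogen. Its neighbour C7 carries the trifluoromethyl group. C6 is a methylene end, joined to C5. C5 and C7 both sit on the central carbon, and that carbon holds the protonated oxygen, where the formal charge stands as drawn. On the right, the structure holds a five-membered ring, the oxygen has become a hydroxyl group on that ring, and the formal charge stands on C5. C6-C8 forms, and it is the one new bond drawn. C6-C5 drops to a single bond, C7-C8 drops to a single bond, and the bond between C7 and the central carbon rises to a double bond. C8 keeps its phenyl group and is drawn as a stereocentre in the product.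

The step drawn here, read from left to right, is a Nazarov cyclisation.

We have two questions on the board. How high is the saddle point on the way to that ring? And how much does that number move when we change the kind of energy we quote, or the method behind it?

We need a convention before any number: what follows is electronic energy at ωB97M-V/def2-TZVP on geometries from B3LYP-D3(BJ)/def2-SVP in the gas phase wherever nothing else is named, with each barrier counted from the reactant at its lowest located minimum. On that footing, the step has a barrier of 17.7 kcal/mol in electronic energy above the reactant at its lowest located minimum at ωB97M-V/def2-TZVP//B3LYP-D3(BJ)/def2-SVP in the gas phase.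

Now we walk through the kinds of energy, one at a time. Zero-point energy comes next, and the calculation arrives at a barrier of 16.7 kcal/mol in electronic energy with zero-point energy above the reactant at its lowest located minimum at ωB97M-V/def2-TZVP//B3LYP-D3(BJ)/def2-SVP in the gas phase. We can also look at the same move on the geometry's own level: going from electronic energy to electronic energy with zero-point energy at B3LYP-D3(BJ)/def2-SVP in the gas phase moves the barrier, counted from the reactant at its lowest located minimum, by 1.0 kcal/mol, which counts as about the same. Enthalpy is the next kind along, and here we find a barrier of 16.1 kcal/mol in enthalpy above the reactant at its lowest located minimum at ωB97M-V/def2-TZVP//B3LYP-D3(BJ)/def2-SVP in the gas phase. On the geometry's own level, going from electronic energy to enthalpy at B3LYP-D3(BJ)/def2-SVP in the gas phase lowers the barrier, counted from the reactant at its lowest located minimum, by 1.6 kcal/mol.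

The free energy of activation is the free energy of the saddle point minus that of the reactant, the quantity that enters the rate constant through transition state theory. In its harmonic form, the step shows a barrier of 17.6 kcal/mol in free energy (harmonic, 1 atm) above the reactant at its lowest located minimum at ωB97M-V/def2-TZVP//B3LYP-D3(BJ)/def2-SVP in the gas phase. Treating the low modes differently, we write down a barrier of 17.4 kcal/mol in free energy (low modes after Grimme, 1 atm) above the reactant at its lowest located minimum at ωB97M-V/def2-TZVP//B3LYP-D3(BJ)/def2-SVP in the gas phase. Then we change the standard state. The harmonic treatment now stands at a barrier of 17.6 kcal/mol in free energy (harmonic, 1 M) above the reactant at its lowest located minimum at ωB97M-V/def2-TZVP//B3LYP-D3(BJ)/def2-SVP in the gas phase. The treatment of the low modes stands at a barrier of 17.4 kcal/mol in free energy (low modes after Grimme, 1 M) above the reactant at its lowest located minimum at ωB97M-V/def2-TZVP//B3LYP-D3(BJ)/def2-SVP in the gas phase.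

Next we leave the geometries where they are and swap the method behind the energy. Written side by side, on the geometries optimised at B3LYP-D3(BJ)/def2-SVP, the saddle point's and those of the minima on both sides, the barrier in electronic energy above the reactant at its lowest located minimum in the gas phase comes to 21.1 kcal/mol at B3LYP-D3(BJ)/def2-SVP, 22.2 kcal/mol at B3LYP/6-31G(d), 16.3 kcal/mol at PBE0-D3(BJ)/def2-TZVP, 17.8 kcal/mol at ωB97X-D/def2-TZVP and 17.7 kcal/mol at ωB97M-V/def2-TZVP. We can also count each change from the geometry's own level. Taking the smaller basis set first, going from B3LYP-D3(BJ)/def2-SVP to B3LYP/6-31G(d)//B3LYP-D3(BJ)/def2-SVP, in electronic energy in the gas phase, raises the barrier, counted from the reactant at its lowest located minimum, by 1.1 kcal/mol (this shift includes the effect of dropping the dispersion correction). On the next line of the board, going from B3LYP-D3(BJ)/def2-SVP to PBE0-D3(BJ)/def2-TZVP//B3LYP-D3(BJ)/def2-SVP, in electronic energy in the gas phase, lowers the barrier, counted from the reactant at its lowest located minimum, by 4.8 kcal/mol. On the line below it, going from B3LYP-D3(BJ)/def2-SVP to ωB97X-D/def2-TZVP//B3LYP-D3(BJ)/def2-SVP, in electronic energy in the gas phase, lowers the barrier, counted from the reactant at its lowest located minimum, by 3.3 kcal/mol.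

That leaves the far side of the saddle point, where the ring stands closed. The step has a reaction energy in electronic energy between the minima at the two ends of the path at B3LYP-D3(BJ)/def2-SVP in the gas phase that comes to 9.7 kcal/mol. It also has a reaction energy in electronic energy between the minima at the two ends of the path at ωB97M-V/def2-TZVP//B3LYP-D3(BJ)/def2-SVP in the gas phase that comes to 5.0 kcal/mol.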